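The sulfine `CC(C)/[CH:6]=[S+:3]/[O-:1]` carries an isopropyl group and one hydrogen on C6, the carbon end of its chain of C6, S3 and O1; S3 bears the formal positive charge and O1 the formal negative charge. The alkene `NC(=O)[CH:2]=[CH2:5]` carries a carbamoyl group and one hydrogen on C2, next to its methylene end, C5. The reaction as drawn is `CC(C)/[CH:6]=[S+:3]/[O-:1].NC(=O)[CH:2]=[CH2:5]>>CC(C)[C@H:6]1[S:3][O:1][C@H:2](C(N)=O)[CH2:5]1`. As drawn, from left to right, this step is a 1,3-dipolar cycloaddition of a sulfine (a thiocarbonyl oxide) to an alkene. This sulfine has two forms, and this step starts from the one with the larger group on carbon across from the oxygen; its barrier and reaction energy count from that form alone. Two bonds form: C6-C5 joins the carbon end of the sulfine to the methylene end of the alkene, and O1-C2 joins the oxygen to the carbon that bears the carbamoyl group. C6-S3 drops to a single bond, and C5-C2 drops to a single bond. In the product `CC(C)[C@@H:6]1[CH2:5][C@@H:2](C(N)=O)[O:1][S:3]1` the two new bonds close a five-membered ring, in which S3 and O1 carry no formal charge, C6 is bonded to S3, C5, its isopropyl group and a hydrogen, and C2 is bonded to O1, C5, its carbamoyl group and a hydrogen. B3LYP-D3(BJ)/def2-SVP, gas phase, for energies, geometries and harmonic frequencies alike; in this class two molecules meet at the saddle point, and both barriers count from the separated molecules. Vibrations keep half a quantum each even at absolute zero: the zero-point energy; its change on the way to the saddle point goes into the barrier. This step's barrier is 2.9 kcal/mol in electronic energy and 4.8 kcal/mol with zero-point energy: a correction of +1.9 kcal/mol. In the 491 steps counted for this class the median correction is +1.5 kcal/mol, four in five from +1.3 kcal/mol to +1.8 kcal/mol; this step's correction lies over that range. On a further step of the class add 1.5 kcal/mol to the electronic barrier and keep a margin of 0.3 kcal/mol: that held in at least four of five counted steps. 2.9 kcal/mol plus 1.5 kcal/mol makes 4.4 kcal/mol; computed: 4.8 kcal/mol; the gap, 0.4 kcal/mol, lies outside the margin. The def2-SVP basis is too small for the bonds of oxidised sulfur. On the same geometries the more reliable ωB97M-V/def2-TZVP gives this step an electronic barrier of 14.8 kcal/mol.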